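Look at what is drawn before you think about any energy: `CO[CH:7]=[C:3]=O.CC(F)=[C:8]=[O:1]>>CO[C@H:7]1[C:3](=O)[O:1]/[C:8]1=C(\C)F`. What sits on the reacting atoms? In the first molecule, C7 carries a methoxy group and one hydrogen, and it is doubly bonded to C3, which is in turn doubly bonded to its own oxygen. That makes this molecule a ketene with the methoxy group on its end carbon. The second molecule is also a ketene. Its central carbon, C8, is doubly bonded to O1 on one side and, on the other, to a carbon that carries a methyl group and a fluorine. Neither C3 nor C8 bears a hydrogen.

Now, what does the product hold? It holds a four-membered ring of three carbons and one oxygen. Go round that ring and you meet C7, C3, O1 and C8. So which new connections do you need? You need C7 joined to C8 and C3 joined to O1, and that makes two bonds that form. What happens to the double bonds? In the first ketene, C7-C3 drops to a single bond, while C3 keeps its oxygen as a carbonyl group on the ring. In the second, C8-O1 drops to a single bond, while C8 keeps its double bond to the carbon with the methyl group and the fluorine, and that double bond stands outside the ring. The methoxy group stays on C7, and no atom is lost.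

How high is the climb to the saddle point that links these two ketenes to that ring?

Energies are electronic, at B3LYP-D3(BJ)/def2-SVP; the barrier is counted from the complex of the two partners; each number in a solvent rests on single points at the gas-phase geometries and is set against the gas phase; 0.5 kcal/mol or less counts as about the same. For this step, the calculation gives a barrier of 8.3 kcal/mol in the gas phase. For acetonitrile, the conductor-like model lowers the barrier by 1.2 kcal/mol; SMD lowers it by 1.4 kcal/mol. For toluene, the conductor-like model lowers the barrier by 0.7 kcal/mol; SMD lowers it by 0.8 kcal/mol. In the conductor-like model the barrier comes out about the same in acetonitrile and in toluene: 0.5 kcal/mol apart. The charges are IAO charges. The labelled atoms as drawn are C7, C3, C8 and O1: C7-C8 forms, C3-O1 forms, C7-C3 drops to a single bond and C8-O1 drops to a single bond. The labelled atoms bear about as much charge, whatever its sign, at the transition state as at the reactant end of the path. Take 100 steps computed alike whose labelled atoms bear about as much charge, signs aside, at the transition state: acetonitrile in the conductor-like model lowers the barrier in 51 of them, leaves it about the same in 33 and raises it in 16; this step is among the 51 with the lower barrier; in SMD acetonitrile lowers this step's barrier.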